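I start from the drawn step: `COC(OC)[N:1]1[CH2:3][CH2:6][C:4]1=O>>COC(OC)[N:1]=[C:4]=O.[CH2:3]=[CH2:6]`. The forecaster thought first of the four-membered ring. I read that ring myself before going on. N1, C3, C6 and C4 make up the ring. N1 carries the dimethoxymethyl group. C4 carries the carbonyl oxygen. C3 and C6 are the two methylene carbons. C3-N1 and C6-C4 break. C6-C3 rises to a double bond, and N1-C4 rises to a double bond. That fixes the drawing for me.

As drawn, from left to right, this step is a [2+2] cycloreversion of a beta-lactam to an alkene and an isocyanate.

Now I follow the forecaster through its reasoning, one step at a time. It reasoned that this ring opening would be orbitally unfavorable. It expected a barrier above the range of ordinary pericyclic processes. It also expected that barrier to stay below that of an unassisted fragmentation of a carbon ring, because of the polarization from the heteroatom. It guessed one value for the barrier on those terms.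

The bonds come next in that reasoning. The forecaster judged C3-N1 to be the weaker and more polarizable bond. It reasoned that the nitrogen lone pair would assist the stretching of that bond. It reasoned that the carbonyl at C4 would accept that density. The forecaster pictured C6-C4 as a plain carbon-carbon bond between a methylene and a carbonyl carbon. It guessed a stretched length for each bond, with C6-C4 the shorter of the two.

One question would remain, the position of the saddle point. The forecaster reasoned that the step would trade two single bonds for two pi bonds and end uphill, so the transition state should sit near the middle of the path.

Now I turn to the calculation. Energies come first. Unless something else is named, an energy here is an electronic energy at ωB97M-V/def2-TZVP on geometries from B3LYP-D3(BJ)/def2-SVP in the gas phase, and a barrier is counted from the minimum at the reactant end of the path. I look at the two ends of the path. The calculation gives a reaction energy in electronic energy between the minima at the two ends of the path at ωB97M-V/def2-TZVP//B3LYP-D3(BJ)/def2-SVP in the gas phase that comes to 14.8 kcal/mol.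

Does the surrounding medium touch the climb? Going from the gas phase to the SMD (solvation model based on density) continuum model of acetonitrile at B3LYP-D3(BJ)/def2-SVP, in electronic energy, moves the barrier, counted from the reactant at its lowest located minimum, by 0.1 kcal/mol, which counts as about the same. Going from the gas phase to the SMD (solvation model based on density) continuum model of toluene at B3LYP-D3(BJ)/def2-SVP, in electronic energy, moves the barrier, counted from the reactant at its lowest located minimum, by 0.7 kcal/mol, which counts as about the same.

How high is the climb itself? Keeping the structures of the saddle point and of the minima on both sides as B3LYP-D3(BJ)/def2-SVP gave them, the barrier in electronic energy above the minimum at the reactant end of the path in the gas phase is 57.5 kcal/mol at B3LYP-D3(BJ)/def2-SVP, 55.1 kcal/mol at B3LYP-D3(BJ)/6-31G(d), 64.3 kcal/mol at PBE0-D3(BJ)/def2-SVP, 58.7 kcal/mol at PBE0-D3(BJ)/def2-TZVP and 59.2 kcal/mol at ωB97M-V/def2-TZVP. The blind forecast of 51.0 kcal/mol for the barrier in electronic energy above the minimum at the reactant end of the path at ωB97M-V/def2-TZVP//B3LYP-D3(BJ)/def2-SVP in the gas phase lies 8.2 kcal/mol under the calculated value.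

I go to the saddle point now. It carries a single imaginary frequency of 671i cm-1. The path has a single stage.

I take the carbon-carbon bond of the ring. The computed structures have C6-C4 measuring 1.54 Å at the reactant end of the path, then C6-C4 measuring 1.90 Å at the transition state. The forecast of 1.95 Å for C6-C4 is 0.05 Å longer than the calculated value and counts as a hit.

I take the carbon-nitrogen bond now. Here I read C3-N1 measuring 1.47 Å at the reactant end of the path, then C3-N1 measuring 2.22 Å at the transition state. The forecast of 2.20 Å for C3-N1 is 0.02 Å shorter than the calculated value and counts as a hit.

What does the motion at the top look like? Of the stretching of the two breaking bonds in the imaginary mode, C6-C4 makes up 82%.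

I need the electrons next. Charges are IAO charges and bond orders are Wiberg bond orders in the IAO basis, at B3LYP-D3(BJ)/def2-SVP. Along the path the calculation shows N1 with a charge of -0.22 e at the reactant end of the path, then N1 with a charge of -0.44 e at the transition state. On the carbonyl carbon I read C4 with a charge of 0.43 e at the reactant end of the path, then C4 with a charge of 0.48 e at the transition state.

How far has each bond come? The saddle point has a bond order of 0.45 for C6-C4 and a bond order of 0.23 for C3-N1. The two remaining ring bonds stand at a bond order of 1.42 for C6-C3 and a bond order of 1.53 for N1-C4. C6-C4 has covered 52% of the way to its product bond order. C3-N1 has covered 77% of the way to its product bond order. The two breaking bonds have made 64% of their change in bond order on average.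

As for where the saddle point lies on the path, the blind forecast that the transition state would be central does not hold: this is a late transition state.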